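We put the molecule on the board: `C/C(N(C)C)=[N:5]\[c:8]1nc2nc(C)ncc2[cH:1][c:6]1-[c:3]1[c:2]([Cl:4])ccc[c:7]1[Cl:9]`. We begin at the far end, with the methyl group on the amidine carbon. That carbon also carries a dimethylamino group and a double bond to N5. From N5 a single bond takes us to C8, and C8 belongs to a six-membered ring with one ring nitrogen. This ring is fused to a pyrimidine ring, which bears a methyl group of its own between its two nitrogens. We leave the fused pair behind, step from C8 to C6, and follow the single bond C6-C3 out to a benzene ring. Behind both geometries and energies stands the neural network potential OrbMol v2. We now mark C6-C3 on the board as the moving part. What happens here is a rotation around the bond linking two aromatic rings, through the plane. Next to the axis, C1 bears a hydrogen, C8 bears a nitrogen substituent, C2 bears a chlorine and C7 bears a chlorine. Going through the plane brings C8 past C2 and C1 past C7. A turn in the opposite sense is equivalent in the drawing, as one ring is symmetric about the axis, and was not computed. The drawing leaves several questions open. How far do the ring planes swing on the way through? Which contacts tighten as the rings go by? Do the axis and the angle at C3 give way? What does the passage cost, and does either form finish below the other? We take the shape first. The angle between the two ring planes reads 12° in the transition structure, against about 75° at the start and about 75° at the end. At the transition state the torsion C8-C6-C3-C7 comes to 173°. Where C8 passes C2, N5···Cl4 closes to 2.77 Å in the transition structure. At the saddle point, where C1 meets C7, H1···Cl9 is down to 2.33 Å. C6-C3 is 1.48 Å at the start, 1.50 Å at the saddle and 1.48 Å at the end. The angle C6-C3-C2 runs from 122° through 129° in the transition state to 121°. We turn to the energies. Barriers start from the starting form, in gas-phase electronic energy. Getting from the start to the saddle point takes a barrier of 35.0 kcal/mol. The barrier is that of a single starting conformer. End minus start is 0.3 kcal/mol, too little to call one the lower. The potential imitates ωB97M-V with def2-TZVPD.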